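Two bonds have to be made in `COC[C:3](COC)=[C:2]=O.C[C:6]#[CH:5]>>COC[C:3]1(COC)[C:2](=O)[C:6](C)=[CH:5]1`: C3-C5 and C2-C6. Nothing is broken outright, but two existing bonds change their order. The step drawn here, read from left to right, is a [2+2] cycloaddition of a ketene with an alkyne to a cyclobutenone.

Take the left-hand molecule, `COC[C:3](=[C:2]=O)COC`. What do you see at its reacting atoms? C2 is the central carbon of the ketene: it carries a double bond to oxygen on one side and a double bond to C3 on the other. C3 is the ketene's outer carbon, and it bears two methoxymethyl groups and no hydrogen. Now the partner, `[CH:5]#[C:6]C`, which is propyne. Its triple bond runs between C5 and C6. C5 is the terminal carbon and bears one hydrogen; C6 bears the methyl group.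

How do the two molecules pair up? C3 of the ketene bonds to C5, the hydrogen-bearing end of the alkyne, and C2 bonds to C6, the methyl-bearing end. And what becomes of the existing bonds between these atoms? C3-C2 drops to a single bond, and C6-C5 goes from a triple bond to a double bond. The carbon-oxygen double bond at C2 stays as drawn.

What do you get? The product `COC[C:3]1(COC)[CH:5]=[C:6](C)[C:2]1=O` has a new four-membered carbon ring, made up of C3, C2, C6 and C5. C2 is now a ring ketone carbon, C6 keeps its methyl group and C5 its hydrogen, and C3 is a saturated ring carbon with both methoxymethyl groups.

The geometries come from B3LYP-D3(BJ)/def2-SVP; the barriers, electronic energies in the gas phase, count from the separated molecules. -1.7 kcal/mol: by so much this step's barrier moves from M06-2X/def2-TZVP, 34.0 kcal/mol, to ωB97M-V/def2-TZVP, 32.3 kcal/mol. Of its class 33 steps are computed alike: for them that move has a median of -0.8 kcal/mol, and eight of ten lie between -1.4 kcal/mol and +0.3 kcal/mol: this step lies under the lower end of that span. What to allow for on a next step of this class computed alike: 1.1 kcal/mol around the barrier at M06-2X/def2-TZVP with the class's median added, as in eight of ten or more of these steps. This step's own sum, 33.2 kcal/mol, misses its barrier at ωB97M-V/def2-TZVP by 0.9 kcal/mol: within the allowance; the allowance is the longer of the span's two sides, so a step beyond the span's nearer end can still lie within the allowance; with nothing added the two barriers lie 1.7 kcal/mol apart; this step is one of the 33 steps counted.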